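What can be read off before any energy is asked for? The step as drawn is `C[C:8](=[S:4])[O:1][c:5]1ccc(F)cc1>>C[C:8]([S:4][c:5]1ccc(F)cc1)=[O:1]`. On the left, C8 carries a methyl group, a double bond to S4 and a single bond to O1, and O1 links C8 to C5, a carbon of a six-membered ring with a fluorine atom para to C5. On the right, S4 is bonded to both C8 and C5, and O1 is double-bonded to C8. So C5-S4 forms and C5-O1 breaks; C8-S4 drops to a single bond and O1-C8 rises to a double bond. The step drawn here, read from left to right, is a 1,3 shift of an aryl group from oxygen to sulfur in O-aryl thiono compounds.

A sceptic asks next where any number comes from. The saddle point and the minima on both sides were optimised at B3LYP-D3(BJ)/def2-SVP, and every other level here is a single point on those geometries. What has to be known? How high is the barrier at the geometry's own level, what does each other level give on these structures, and how large is each difference?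

Here the level is B3LYP-D3(BJ)/def2-SVP in the gas phase, energies are told in electronic energy and a barrier is measured from the reactant at its lowest located minimum, save where something else is named. To get across, the step has to pass a 42.8 kcal/mol barrier at B3LYP-D3(BJ)/def2-SVP in the gas phase, in electronic energy, above the reactant at its lowest located minimum. What do the other levels say of this saddle point? One single point carries a 43.3 kcal/mol barrier at B3LYP/def2-SVP//B3LYP-D3(BJ)/def2-SVP in the gas phase, in electronic energy, above the reactant at its lowest located minimum. Next comes a 43.9 kcal/mol barrier at PBE0-D3(BJ)/def2-SVP//B3LYP-D3(BJ)/def2-SVP in the gas phase, in electronic energy, above the reactant at its lowest located minimum. The third single point assigns a 47.3 kcal/mol barrier at ωB97X-D/def2-SVP//B3LYP-D3(BJ)/def2-SVP in the gas phase, in electronic energy, above the reactant at its lowest located minimum. With another basis set, the calculation arrives at a 40.9 kcal/mol barrier at B3LYP-D3(BJ)/def2-TZVP//B3LYP-D3(BJ)/def2-SVP in the gas phase, in electronic energy, above the reactant at its lowest located minimum.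

What separates the two minima? The step comes with a reaction energy of -11.5 kcal/mol at B3LYP-D3(BJ)/def2-SVP in the gas phase, in electronic energy, between the reactant and the product, each at its lowest located minimum. The single points, in the same sequence, begin with a reaction energy of -11.0 kcal/mol at B3LYP/def2-SVP//B3LYP-D3(BJ)/def2-SVP in the gas phase, in electronic energy, between the reactant and the product, each at its lowest located minimum. Next stands a reaction energy of -11.7 kcal/mol at PBE0-D3(BJ)/def2-SVP//B3LYP-D3(BJ)/def2-SVP in the gas phase, in electronic energy, between the reactant and the product, each at its lowest located minimum. Then comes a reaction energy of -10.9 kcal/mol at ωB97X-D/def2-SVP//B3LYP-D3(BJ)/def2-SVP in the gas phase, in electronic energy, between the reactant and the product, each at its lowest located minimum. The other basis set returns a reaction energy of -13.9 kcal/mol at B3LYP-D3(BJ)/def2-TZVP//B3LYP-D3(BJ)/def2-SVP in the gas phase, in electronic energy, between the reactant and the product, each at its lowest located minimum.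

How large is each difference in the barrier, counted against the geometry's own level? For the dispersion term, at B3LYP-D3(BJ)/def2-SVP, in electronic energy, the D3(BJ) dispersion term moves the barrier, counted from the reactant at its lowest located minimum, by 0.5 kcal/mol: the two values count as about the same. Turning to the next level, with B3LYP-D3(BJ)/def2-SVP as the reference, PBE0-D3(BJ)/def2-SVP//B3LYP-D3(BJ)/def2-SVP gives a barrier, counted from the reactant at its lowest located minimum, that is 1.1 kcal/mol higher, in electronic energy in the gas phase. Next in line, with B3LYP-D3(BJ)/def2-SVP as the reference, ωB97X-D/def2-SVP//B3LYP-D3(BJ)/def2-SVP gives a barrier, counted from the reactant at its lowest located minimum, that is 4.5 kcal/mol higher, in electronic energy in the gas phase. Finally, for the basis set, with B3LYP-D3(BJ)/def2-SVP as the reference, B3LYP-D3(BJ)/def2-TZVP//B3LYP-D3(BJ)/def2-SVP gives a barrier, counted from the reactant at its lowest located minimum, that is 1.9 kcal/mol lower, in electronic energy in the gas phase.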